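`F[C:3]1=[CH:6][CH:7]=[CH:4][C@H:1]1[SiH3:2]>>F[C:3]1([SiH3:2])[CH:6]=[CH:7][CH:4]=[CH:1]1`

`CC(C)[C:3]1=[CH:6][CH:7]=[CH:4][C@@H:1]1[SiH3:2]>>CC(C)[C:3]1([SiH3:2])[CH:6]=[CH:7][CH:4]=[CH:1]1`

Each of the two reactions drawn here, read from left to right, is a [1,5]-sigmatropic shift of a silyl group around a cyclopentadiene ring.

The single change between the two structures is the group on C3: a fluorine atom in the fluoro member, an isopropyl group in the isopropyl member. Each reactant is a cyclopentadiene carrying a silyl group, with silicon labelled Si2. The saturated ring carbon, C1, holds that silyl group and one hydrogen. Its ring neighbour C3 holds the changed group, and the drawn ring double bonds are C3-C6 and C7-C4. In both reactions, Si2-C3 forms and Si2-C1 breaks. In the same step, C1-C4 rises to a double bond, as does C6-C7, and C3-C6 drops to a single bond, as does C7-C4. The changed group thus stands directly on the atom that gains the silicon, next to the atom that loses it. Each product is a cyclopentadiene whose saturated ring carbon is C3, holding the silyl group and the changed group side by side on one atom.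

Each structure is the one optimised in the gas phase, with the solvent model added by a single-point calculation; which barrier is the lower is said only for gaps over 1.0 kcal/mol; all barriers here are electronic energies from one level, B3LYP-D3(BJ)/def2-SVP; either member's barrier starts from the reactant at its lowest located minimum. In the gas phase the calculation gives 19.8 kcal/mol for the fluoro member and 14.7 kcal/mol for the isopropyl member; the gap is 5.1 kcal/mol, and the lower barrier is the isopropyl member's. The fluoro member comes to a barrier of 19.8 kcal/mol in a conductor-like polarizable continuum model of acetonitrile, the isopropyl member to one of 14.6 kcal/mol; the gap is 5.2 kcal/mol, and the lower barrier is the isopropyl member's. With the change of medium the fluoro member's barrier moves by 0.0 kcal/mol and the isopropyl member's by -0.1 kcal/mol; the isopropyl member's barrier less the fluoro member's makes a gap of -5.1 kcal/mol before the change and of -5.2 kcal/mol after, a move of 0.1 kcal/mol. Across 132 counted pairs of 107 reactions in this class, the sizes of the moves have these medians: 0.1 kcal/mol for a barrier, 0.2 kcal/mol for a gap; for eight of ten gaps the move is 0.5 kcal/mol or less; of the 98 pairs whose gap is called in the gas phase, the order in the conductor-like model of acetonitrile is the same in 95, the reverse in none and too close to call in 3; the count takes in this pair too. Where a further pair of the class comes in, the estimate of the gap in the conductor-like model of acetonitrile is the gap in the gas phase, to within 0.5 kcal/mol in eight cases of ten; a barrier by itself moves by 0.1 kcal/mol in the median, no further than a gap (0.2 kcal/mol); none of these numbers says how accurate the continuum model is. Worked on this pair: a move of 0.1 kcal/mol, within the allowance of 0.5 kcal/mol; the order of the two holds, with the isopropyl member the lower in the gas phase as in the conductor-like model of acetonitrile.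

How often such an estimate holds was counted on some computed cases of the class; for further cases it may hold less often.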